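`c1ccc([N+:4](=[CH2:8])[O-:7])cc1.C[CH:2]=[CH2:6]>>C[C@@H:2]1[O:7][N:4](c2ccccc2)[CH2:8][CH2:6]1`

`CC[N+:4](=[CH2:8])[O-:7].C[CH:2]=[CH2:6]>>CC[N:4]1[CH2:8][CH2:6][C@H:2](C)[O:7]1`

Read from left to right, both reactions drawn here are of one class: each is a 1,3-dipolar cycloaddition of a nitrone to an alkene.

In the phenyl member and the ethyl member alike, the alkene is propene: C2 bears the methyl group, C6 is the terminal methylene end, and the two are joined by a double bond. The other molecule in each reaction is a nitrone. Its N4 carries a formal positive charge and is bonded to O7, which carries a formal negative charge, and by a double bond to the methylene carbon C8. The same two bonds form in each reaction: C8-C6 joins the two methylene ends, and O7-C2 closes the ring. C8-N4 drops to a single bond, C6-C2 drops to a single bond, and no bond breaks outright. The formal charges on N4 and O7 are gone in the products. The one group that is changed sits on N4: a phenyl group, attached through a ring carbon, in the phenyl member, and an ethyl group, attached through its methylene carbon, in the ethyl member. N4 gains no new bonded partner and loses none, and it stands directly next to C8 and O7, each of which gains a new bond. Each product is an isoxazolidine, a saturated five-membered ring of O7, N4, C8, C6 and C2. C2 keeps its methyl group, and N4 keeps its phenyl or ethyl group.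

Two barriers that lie 1.0 kcal/mol or less apart count as too close to call; all barriers here are electronic energies from one level, B3LYP-D3(BJ)/def2-SVP; both media use one set of geometries, optimised in the gas phase; both members' barriers are counted from the separated molecules. The members are compared by their endo transition states, and the exo ones are left out.

The phenyl member's barrier stands at 4.5 kcal/mol and the ethyl member's at 9.2 kcal/mol in the gas phase; the phenyl member's is the lower by 4.7 kcal/mol.

In a conductor-like polarizable continuum model of acetonitrile the barrier is 6.7 kcal/mol for the phenyl member and 11.7 kcal/mol for the ethyl member, a gap of 5.0 kcal/mol with the phenyl member as the lower.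

The barriers move by +2.2 kcal/mol for the phenyl member and by +2.5 kcal/mol for the ethyl member between the gas phase and the conductor-like model of acetonitrile; the gap, the ethyl member's barrier less the phenyl member's, goes from +4.7 kcal/mol to +5.0 kcal/mol: a move of 0.3 kcal/mol.

With 348 pairs of 443 reactions of this class counted, barriers move by 3.1 kcal/mol in the median, gaps by 0.5 kcal/mol, each taken without its sign; in eight of ten pairs the gap moves by 1.0 kcal/mol at most; the order that is called in the gas phase, in 252 pairs, stands in the conductor-like model of acetonitrile in 222, is turned round in 2 and is too close to call in 28; this pair is among those counted.

Turning to a further pair of the class, the gap in the gas phase carries over to the conductor-like model of acetonitrile as it is, within 1.0 kcal/mol in eight cases of ten; the barriers themselves move at least twice as far: 3.1 kcal/mol in the median against 0.5 kcal/mol; none of these numbers says how accurate the continuum model is.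

This pair's gap moves by 0.3 kcal/mol, within the allowance of 1.0 kcal/mol; and the order stands: the lower barrier is the phenyl member's in the gas phase and in the conductor-like model of acetonitrile.

How often such an estimate holds was counted on some computed cases of the class; for further cases it may hold less often.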